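Faced with `C[Si](C)(C)O[C:10]1=[C:2](F)[C:7](=[O:8])[C:4](=[O:9])[O:1]1>>C[Si](C)(C)O[C:10]([C:2](F)=[C:7]=[O:8])=[O:1].[C-:4]#[O+:9]`, the forecaster pictured the ring unfolding into an open chain as C4 left with O9. As drawn, from left to right, this step is a loss of carbon monoxide from a furan-2,3-dione to an alpha-oxoketene. What does the drawing itself settle? The reactant is a five-membered ring. C4 is bonded to O1 on one side and to C7 on the other, and both of those bonds break. C10 carries the silyloxy group and C2 carries the fluorine. O1-C10 rises to a double bond, C2-C10 drops to a single bond, C7-C2 rises to a double bond and C4-O9 rises to a triple bond. The drawing leaves three questions open: how long each breaking bond is at the transition state, what that state looks like, and what it costs.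

The forecaster reasoned that C4-C7 was the weaker of the two bonds. It argued that breaking this bond would relieve the repulsion of the two adjacent carbonyls, so this bond should be considerably more stretched at the transition state. O1-C4 was thought to be an ester-like bond that should lag, stretched but still partly bonded. The forecaster judged carbon monoxide a very good leaving fragment and expected reasonably stable products, so the barrier should be accessible. The forecaster concluded that one bond well along and the other behind would give a central transition state overall.

What has to be known, bond by bond? Start with the reactant, where the calculation has C4-C7 at 1.56 Å at the reactant end of the path and O1-C4 at 1.41 Å. The saddle point on this path carries a single imaginary frequency of 159i cm-1. What distance does the carbon-carbon bond reach there? The optimised structure has C4-C7 at 2.10 Å at the transition state. The forecast of 2.10 Å for C4-C7 was exactly right, which counts as a hit. And the carbon-oxygen bond? The saddle point has O1-C4 at 2.20 Å. The forecast of 1.78 Å for O1-C4 was 0.42 Å too short.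

Lengths alone leave the look of the transition state open. For that question, bond orders are Wiberg bond orders in the IAO basis and charges are IAO charges, at B3LYP-D3(BJ)/def2-SVP. How much of each breaking bond has gone at the saddle point? O1-C4 has covered 83% of the way to its product bond order at the transition state, and C4-C7 has covered 62% of the way to its product bond order. On average the two breaking bonds stand at 72% of their change in bond order. The blind forecast that the transition state would be central does not hold: this is a late transition state. O1-C4 is further along than C4-C7 at the transition state, because the bond order of C4-C7 at the transition state, 0.33, is larger than that of O1-C4, 0.17. The forecaster's guess that C4-C7 would lead and O1-C4 would lag does not hold. Which bond carries the motion across the saddle? Of the stretching of the two breaking bonds in the imaginary mode, C4-C7 makes up 72%.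

What of the bonds that change along with these two? The transition state has a bond order of 1.55 for O1-C10 at the transition state and a bond order of 1.44 for C7-C2, beside a bond order of 1.09 for C2-C10. The departing fragment shows a bond order of 2.43 for C4-O9. Where does charge sit on the departing carbon? The calculation has a charge of 0.47 e on C4 at the reactant end of the path, set against a charge of 0.28 e on C4 at the transition state. And on the atom it parts from? Here a charge of -0.35 e on O1 at the reactant end of the path stands beside a charge of -0.47 e on O1 at the transition state.

Last comes the price. Unless something else is named, an energy here is an electronic energy at ωB97X-D/def2-TZVP on geometries from B3LYP-D3(BJ)/def2-SVP in the gas phase and a barrier is counted from the reactant at its lowest located minimum. For the overall step the calculation puts a reaction energy that comes to 13.3 kcal/mol between the separate, relaxed molecules of the two sides, in electronic energy at ωB97X-D/def2-TZVP//B3LYP-D3(BJ)/def2-SVP in the gas phase. How high is the pass on the way there? The step requires a barrier that comes to 24.9 kcal/mol above the reactant at its lowest located minimum, in electronic energy at ωB97X-D/def2-TZVP//B3LYP-D3(BJ)/def2-SVP in the gas phase. The blind forecast of 31.0 kcal/mol for the barrier in electronic energy above the reactant at its lowest located minimum at ωB97X-D/def2-TZVP//B3LYP-D3(BJ)/def2-SVP in the gas phase was 6.1 kcal/mol too high.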